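In `c1cc([N+:4]#[C-:3])co1.CO[c:5]1[n:11][n:9][c:8](OC)[n:2][n:1]1>>CO[C@@:5]12[C:3](=[N:4]c3ccoc3)[C@@:8](OC)([N:9]=[N:11]1)[N:2]=[N:1]2`, a methoxy group sits on each of the ring carbons C5 and C8. Each of those carbons has two ring nitrogens beside it: N1 and N11 on C5, N2 and N9 on C8. The other partner ends in the carbon C3, which is joined to N4, and N4 carries a furan ring.

The step drawn here, read from left to right, is a [4+1] cycloaddition of an isocyanide to a 1,2,4,5-tetrazine.

Two new bonds form, C3-C5 and C3-C8, and C3 ends up as a bridge across the old ring with a double bond to N4. N1-N2 and N9-N11 rise to double bonds, while C5-N1, C5-N11, N2-C8 and C8-N9 drop to single bonds.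

The forecaster reasoned that the ring carbons would be the electrophilic sites for the lone pair on C3. It expected the two methoxy groups to dampen that electrophilicity and to raise the barrier. The forecaster pictured an asynchronous cycloaddition onto a deactivated ring. The forecaster argued that C3 should gain a lot in going from a divalent, charge-separated carbon to one with two new sigma bonds and a double bond to nitrogen. The small cage with its two azo bridges should work against that gain. The forecaster concluded that the step would run clearly downhill.

To put energies on this step, unless the sentence names something else, read every energy as electronic energy at ωB97M-V/def2-TZVP on geometries from B3LYP-D3(BJ)/def2-SVP in the gas phase and every barrier as measured from the separated molecules.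

For the climb to the saddle point, the calculation gives a 21.8 kcal/mol barrier at ωB97M-V/def2-TZVP//B3LYP-D3(BJ)/def2-SVP in the gas phase, in electronic energy, above the separated molecules. The blind forecast of 24.0 kcal/mol for the barrier in electronic energy above the separated molecules at ωB97M-V/def2-TZVP//B3LYP-D3(BJ)/def2-SVP in the gas phase came out 2.2 kcal/mol too high.

Now the same saddle point in other kinds of energy. With zero-point energy included, the climb stands as a 22.3 kcal/mol barrier at ωB97M-V/def2-TZVP//B3LYP-D3(BJ)/def2-SVP in the gas phase, in electronic energy with zero-point energy, above the separated molecules. Enthalpy gives a 22.0 kcal/mol barrier at ωB97M-V/def2-TZVP//B3LYP-D3(BJ)/def2-SVP in the gas phase, in enthalpy, above the separated molecules. Free energy brings a 33.7 kcal/mol barrier at ωB97M-V/def2-TZVP//B3LYP-D3(BJ)/def2-SVP in the gas phase, in free energy (harmonic, 1 atm), above the separated molecules. Treating the low modes separately brings a 35.4 kcal/mol barrier at ωB97M-V/def2-TZVP//B3LYP-D3(BJ)/def2-SVP in the gas phase, in free energy (low modes after Grimme, 1 atm), above the separated molecules.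

The standard state is the reference concentration or pressure that a free energy is quoted for, and dissolved species are quoted per litre of liquid and not at a gas pressure. On the molar footing, the harmonic treatment has a 31.8 kcal/mol barrier at ωB97M-V/def2-TZVP//B3LYP-D3(BJ)/def2-SVP in the gas phase, in free energy (harmonic, 1 M), above the separated molecules. The low-mode treatment on that footing has a 33.6 kcal/mol barrier at ωB97M-V/def2-TZVP//B3LYP-D3(BJ)/def2-SVP in the gas phase, in free energy (low modes after Grimme, 1 M), above the separated molecules.

The count can also start where the two partners already sit side by side. From that complex, the calculation finds a 28.0 kcal/mol barrier at ωB97M-V/def2-TZVP//B3LYP-D3(BJ)/def2-SVP in the gas phase, in electronic energy, above the complex of the two partners. The same start in free energy comes to a 29.3 kcal/mol barrier at ωB97M-V/def2-TZVP//B3LYP-D3(BJ)/def2-SVP in the gas phase, in free energy (low modes after Grimme, 1 atm), above the complex of the two partners.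

Last comes where the step leads. The step ends with a reaction energy of 1.2 kcal/mol at ωB97M-V/def2-TZVP//B3LYP-D3(BJ)/def2-SVP in the gas phase, in electronic energy, between the separate, relaxed molecules of the two sides. The blind forecast of -28.0 kcal/mol for the reaction energy in electronic energy between the separate, relaxed molecules of the two sides at ωB97M-V/def2-TZVP//B3LYP-D3(BJ)/def2-SVP in the gas phase came out 29.2 kcal/mol too low. The path has a reaction energy of 8.8 kcal/mol at ωB97M-V/def2-TZVP//B3LYP-D3(BJ)/def2-SVP in the gas phase, in electronic energy, between the minima at the two ends of the path. The geometry method has a reaction energy of 11.9 kcal/mol at B3LYP-D3(BJ)/def2-SVP in the gas phase, in electronic energy, between the minima at the two ends of the path.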